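`C[SiH:7](C)[CH2:3][C:1](C=O)=[O:9]>>C[SiH:7](C)[O:9][C:1](C=O)=[CH2:3]`

`C[SiH:7](C)[CH2:3][C:1](c1cc(F)cc(F)c1)=[O:9]>>C[SiH:7](C)[O:9][C:1](c1cc(F)cc(F)c1)=[CH2:3]`

As drawn, from left to right, either reaction is a 1,3-shift of a silyl group from carbon to oxygen.

The formyl member and the 3,5-difluorophenyl member share one reacting skeleton. A silicon atom, Si7, carries two methyl groups and one hydrogen and is bonded to the methylene carbon C3; C3 is bonded to the carbonyl carbon C1, and C1 is doubly bonded to the oxygen O9. In both reactions, the new bond Si7-O9 forms and Si7-C3 breaks. C3-C1 rises to a double bond, and C1-O9 drops to a single bond. The two methyl groups and the hydrogen stay on Si7. The one group that is changed is the remaining substituent on C1. C1 neither gains nor loses a neighbour in the drawing, and it stands next to both C3 and O9, the atoms that lose and gain the bond to silicon. In the formyl member this substituent is a formyl group, a second carbonyl group bonded directly to C1. In the 3,5-difluorophenyl member it is a six-membered benzene ring attached through one ring carbon, with fluorine on both ring carbons meta to that point. Each product is a silyl enol ether: O9 links Si7 to C1, C3 is a terminal methylene end, and the changed group remains on C1.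

No structure is optimised anew for either level: the geometries are those of B3LYP-D3(BJ)/def2-SVP; at 1.0 kcal/mol or less a gap counts as too close to call; the barriers are told in electronic energy, in the gas phase; the zero of both barriers is the reactant at its lowest located minimum. The formyl member comes to a barrier of 35.6 kcal/mol at B3LYP-D3(BJ)/def2-SVP, the 3,5-difluorophenyl member to one of 33.1 kcal/mol: the 3,5-difluorophenyl member has the lower one, by 2.5 kcal/mol. The formyl member's barrier stands at 32.6 kcal/mol and the 3,5-difluorophenyl member's at 29.9 kcal/mol at ωB97M-V/def2-TZVP, a gap of 2.7 kcal/mol with the 3,5-difluorophenyl member as the lower. The formyl member's barrier moves by -3.0 kcal/mol from B3LYP-D3(BJ)/def2-SVP to ωB97M-V/def2-TZVP, the 3,5-difluorophenyl member's by -3.2 kcal/mol; taken as the 3,5-difluorophenyl member's barrier less the formyl member's, the gap is -2.5 kcal/mol at B3LYP-D3(BJ)/def2-SVP and -2.7 kcal/mol at ωB97M-V/def2-TZVP, a move of 0.2 kcal/mol. Among 196 counted pairs that 185 reactions of the class form, barriers move by 3.4 kcal/mol in the median, gaps by 0.4 kcal/mol, each taken without its sign; in eight of ten pairs the gap moves by 0.8 kcal/mol at most; where the gap is called at B3LYP-D3(BJ)/def2-SVP, in 127 pairs, the order holds at ωB97M-V/def2-TZVP in 117, turns in none and is too close to call in 10; the count holds this pair too. For a further pair of this class, the gap at ωB97M-V/def2-TZVP is estimated as the gap at B3LYP-D3(BJ)/def2-SVP, plus or minus 0.8 kcal/mol in eight cases of ten; a single barrier is another matter: its median move, 3.4 kcal/mol, is at least twice the gap's, 0.4 kcal/mol; none of these numbers says how accurate either level is. Here the gap moves by 0.2 kcal/mol and so lies within the 0.8 kcal/mol that eight of ten keep; and the order stands: the lower barrier is the 3,5-difluorophenyl member's at B3LYP-D3(BJ)/def2-SVP and at ωB97M-V/def2-TZVP.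

How often such an estimate holds was counted on some computed cases of the class; for further cases it may hold less often.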